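Groups around the reacting atoms, straight off the drawing of `C[Si:1](C)(C)[N:9](c1cccc([N+](=O)[O-])c1)[CH:8]=[O:7]>>C[Si:1](C)(C)[O:7]/[CH:8]=[N:9]/c1cccc([N+](=O)[O-])c1`. N9 bears three groups: the trimethylsilyl group through Si1, an aryl ring, and the formyl carbon C8. The aryl ring is a benzene ring with a nitro group meta to the ring carbon bonded to N9, and both positions ortho to N9 carry hydrogen. Si1 has three methyl groups besides N9. C8 is double-bonded to O7 and bears one hydrogen. O7 is a terminal carbonyl oxygen, bonded to C8 alone. The reactant is a formamide with no hydrogen on nitrogen, all three positions on N9 being taken. Si1, N9, C8 and O7 make a chain of four atoms, with silicon at one end and oxygen at the other. In this one step the silyl group moves to the other end of that chain: the new bond Si1-O7 forms and Si1-N9 breaks. In the same step N9-C8 rises to a double bond and C8-O7 drops to a single bond. In the product, a silyl imidate, O7 bears Si1 and C8, while N9 bears just C8 and the aryl ring.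

For this reaction's class there is a card (a summary in numbers, counted over reactions of one class), made from 31 reactions that we computed ourselves; as drawn, each is a 1,3-shift of a silyl group from nitrogen to oxygen; they all start from a carboxamide with a silyl group on nitrogen; their size: 12 to 18 non-hydrogen atoms in all. The level is ωB97M-V/def2-TZVP//B3LYP-D3(BJ)/def2-SVP in the gas phase, the energies are electronic, and a barrier counts from the minimum at the reactant end of the path. From 12.9 kcal/mol to 20.1 kcal/mol run the middle eight tenths of the card's barriers; the median of all is 18.5 kcal/mol. Estimating each member by the median of all the others gives a mean absolute error of 2.6 kcal/mol, and 55% of the members come out within two kcal/mol. Left out in its turn, this reaction is given 18.3 kcal/mol. 18.7 kcal/mol is the barrier from this reaction's own calculation. That lies inside the span of the card's middle eight tenths. The estimate stands 0.4 kcal/mol too low, which is smaller than the 2.6 kcal/mol that the card errs by on the mean. At the saddle point, the card has Si1-O7 between 1.99 Å and 2.06 Å in eight of ten reactions and estimates 2.04 Å; calculated: 2.06 Å; the card has Si1-N9 between 2.02 Å and 2.11 Å in eight of ten reactions and estimates 2.08 Å; calculated: 2.09 Å.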